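The forecaster thought at once of a dipole closing onto a double bond in a single transition state. I start from the same drawing, `CC[CH:6]=[N+:3]=[N-:2].C[C:5]1=[CH:7]C1>>CC[C@H:6]1[N:3]=[N:2][C@@:5]2(C)C[C@@H:7]12`. To fix the names, partner A is `CC[CH:6]=[N+:3]=[N-:2]`, which bears N2, N3 and C6, and partner B is `C[C:5]1=[CH:7]C1`, which bears C5 and C7. Partner A carries an ethyl group on C6. Partner B is a three-membered ring with a methyl group on C5 and a hydrogen on C7. Two bonds are new. C6-C7 forms. N2-C5 forms. The product has a five-membered ring fused to the three-membered one.

Now the forecaster's route to its guesses. The forecaster reasoned that the bent double bond of the small ring would be an eager partner. It reasoned that relief of that bending would let the saddle point be reached while both new bonds were still long. The forecaster pictured the carbon end of the dipole as the better giver of electrons, pushed up by the ethyl group. The forecaster judged the unsubstituted ring carbon to be the more open one, and it thought that the methyl group would push the nitrogen end back. The carbon-carbon contact was therefore expected to be the shorter of the two. For the energy, the forecaster assumed a low electronic climb. It reasoned that joining two molecules would cost freedom of motion, and that this cost would have to be put on top. With long contacts and partners that should hardly be deformed, the forecaster expected an early transition state.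

Now I go through the computed saddle point, item by item. The reacting atoms form a ring of five atoms there, and the path runs in one stage. I check that it is a true saddle point: it has a single imaginary frequency of 420i cm-1. The carbon-carbon contact comes next, and the optimised structure has a C6-C7 distance of 2.31 Å at the transition state. On this length, the forecast of 2.25 Å for C6-C7 is 0.06 Å shorter than the calculated value and counts as a hit. I move to the nitrogen end, where I find an N2-C5 distance of 2.42 Å. The forecast of 2.55 Å for N2-C5 is 0.13 Å longer than the calculated value and counts as a hit.

How far have the bonds come? One convention is needed: by bond order is meant the Wiberg bond order in the IAO basis, by charge the IAO charge, at B3LYP-D3(BJ)/def2-SVP. With that settled, C6-C7 has covered 27% of the way to its product bond order at the transition state, and N2-C5 has covered 20% of the way to its product bond order. Across both, on average the two forming bonds stand at 23% of their change in bond order. As to the place of the saddle point on the path, the blind forecast that the transition state would be early holds: the saddle point is early.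

The energy is what remains. I set the convention: the level is ωB97M-V/def2-TZVP//B3LYP-D3(BJ)/def2-SVP in the gas phase and the energies are given in free energy (harmonic, 1 atm), unless something else is named; a barrier is counted from the separated molecules. The product side lies at a -46.1 kcal/mol reaction energy in free energy (harmonic, 1 atm) between the separate, relaxed molecules of the two sides at ωB97M-V/def2-TZVP//B3LYP-D3(BJ)/def2-SVP in the gas phase. The climb comes out as a barrier of 23.4 kcal/mol in free energy (harmonic, 1 atm) above the separated molecules at ωB97M-V/def2-TZVP//B3LYP-D3(BJ)/def2-SVP in the gas phase. For the height, the blind forecast of 20.0 kcal/mol for the barrier in free energy (harmonic, 1 atm) above the separated molecules at ωB97M-V/def2-TZVP//B3LYP-D3(BJ)/def2-SVP in the gas phase lies 3.4 kcal/mol under the calculated value.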